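Two bonds have to break and one has to form in `NCC(N)[O:7][CH3:8]>>[H]/[C-:8]=[O+:7]/C(N)CN.[H][H]`. H8a-H8b forms. C8-H8a breaks, and C8-H8b breaks. C8-O7 rises to a double bond. The steps of its class are taken from two public data sets and computed anew: those in which the same pattern of bonds between the same elements forms, breaks and changes in order.

The reactant `[CH3:8][O:7]C(N)CN` is a methyl ether built on a two-carbon chain. Its O7 joins two carbons: C8, the carbon of the methyl group, and one carbon of the chain. That chain carbon bears one hydrogen, an amino group and an aminomethyl group, so the molecule holds two nitrogens, neither of them among the named atoms. C8 bears three hydrogens, H8a, H8b and one that carries no label, and O7 is its one neighbour other than hydrogen. O7 bears no hydrogen, and the reactant as drawn has no formal charge on any atom.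

Both hydrogens that depart come from the same carbon, C8, and they depart as one molecule: the second product, `[H][H]`, is H8a bound to H8b. No hydrogen passes to O7 or to either nitrogen, and the amino group, the aminomethyl group and the chain carbon keep all their bonds as drawn.

What is new in the other product, `[H]/[C-:8]=[O+:7]/C(N)CN`, is the double bond between C8 and O7, with a formal negative charge on C8, which now bears one hydrogen, and a formal positive charge on O7, which remains bound to the chain carbon. The two formal charges cancel, so this molecule is neutral overall. At the saddle point, three of the four named atoms, C8, H8a and H8b, form a ring, and C8-O7 lies outside it.

The geometries come from B3LYP-D3(BJ)/def2-SVP; the barriers, electronic energies in the gas phase, count from the minimum at the reactant end of the path. -2.8 kcal/mol: by so much this step's barrier moves from M06-2X/def2-TZVP, 92.2 kcal/mol, to ωB97M-V/def2-TZVP, 89.4 kcal/mol. For that change the class's median is -2.8 kcal/mol over 75 steps computed alike; eight of ten lie between -3.0 kcal/mol and -2.5 kcal/mol; this step lies inside that span. For a next step of this class computed alike: add the class's median to the barrier at M06-2X/def2-TZVP and allow for 0.3 kcal/mol: in eight of ten or more of these steps the sum lay that near the barrier at ωB97M-V/def2-TZVP. On this step itself 92.2 kcal/mol with the median added gives 89.4 kcal/mol, 0.0 kcal/mol from the 89.4 kcal/mol at ωB97M-V/def2-TZVP: within that allowance; without the median added the miss is 2.8 kcal/mol; this step is one of the 75 steps counted.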